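What sits on or next to the reacting atoms, straight from the drawing `CC(=O)O[C:2]1=[CH:5][CH2:7]N(C)[CH2:3]1>>CC(=O)O[c:2]1[cH:5][cH:7]n(C)[cH:3]1.[H][H]`: C2 carries an acetoxy group through its ester oxygen and has no hydrogen of its own, C5 is bonded to C2 by the ring's double bond and carries one hydrogen, and C7 and C3 are ring methylene carbons, with H7 on C7 and H3 on C3 as the named hydrogens. The nitrogen stands between C7 and C3 and bears a methyl group. So both carbons that give up a hydrogen sit directly on that nitrogen. Their other neighbours differ: C3 is bonded to C2, the carbon with the acetoxy group, while C7 is bonded to C5, the carbon with a hydrogen. Worth keeping straight, because the two ends of the ring look alike at a glance and are different as drawn.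

The reactant's ring has five atoms, the nitrogen and four carbons, and one carbon-carbon double bond. The product ring has the same five atoms and is a pyrrole, with the methyl group still on nitrogen and the acetoxy group still on C2. The second product is dihydrogen.

As drawn, from left to right, this step is a loss of dihydrogen from a five-membered ring (a 1,4-elimination across the ring).

Bookkeeping for the step. Two bonds break, H7-C7 and C3-H3, and one bond forms, H7-H3, and that new bond is the whole of the dihydrogen molecule. Inside the ring, C7-C5 rises to a double bond, C2-C3 rises to a double bond, and C5-C2 drops to a single bond, reading the pyrrole with its two double bonds written out. No ring bond breaks, and no bond in the acetoxy group or the methyl group changes as drawn. Going round the product ring from C2: C2 keeps the acetoxy group, C5 keeps its one hydrogen, C7 is left with one hydrogen, the nitrogen keeps its methyl group, and C3 is left with one hydrogen.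

A bond's progress is the share made of its change in Wiberg bond order from end to end of the path; the energies, electronic, in the gas phase, at B3LYP-D3(BJ)/def2-SVP, count from the minimum at the reactant end of the path. This step's barrier is 46.5 kcal/mol and its reaction energy +3.6 kcal/mol. The saddle point has H7-H3 at 1.12 Å (bond order 0.40), H7-C7 at 1.50 Å (bond order 0.48) and C3-H3 at 1.50 Å (bond order 0.48). At the saddle point the three forming and breaking bonds have come 45% of their way on the mean; its class, 128 steps computed alike, has a median of 47%, with eight of ten from 45% to 55%: this step lies at the lower edge of that span, within a point of its end. These steps split at their median reaction energy, +10.1 kcal/mol: the less uphill half has its saddle points at a median of 45%, the other half at 48%: in this class the bonds have come less far at the saddle points of the less uphill steps; this step is of the less uphill half. Three classes computed alike, in the order of their median reaction energies, each with that median and with the median of how far the bonds have come at its saddle points: an intramolecular Diels-Alder reaction, 166 steps: -36.3 kcal/mol, 35%; a [2+2] cycloaddition of a ketene with a carbonyl compound to a beta-lactone, 342 steps: -30.7 kcal/mol, 34%; this step's class, 128 steps: +10.1 kcal/mol, 47%. Within 8 points of the median of this step's class: there lie eight of ten or more of its steps, and so much a next step of the class has to allow for; less far the less uphill that next step is.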